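`C/[CH:7]=[CH:3]/[CH2:9][CH2:1]/[CH:8]=[CH:2]/[N+](=O)[O-]`

Notes to self, reading the structures as drawn. The methyl group sits on C7 and the nitro group on C2, and these two carbons are the outer ends of the reacting chain in `C/[CH:7]=[CH:3]/[CH2:9][CH2:1]/[CH:8]=[CH:2]/[N+](=O)[O-]`. Each end is a carbon of a double bond: C7 is double-bonded to C3, and C2 to C8. The nitrogen of the nitro group is bonded directly to C2; it carries a formal plus charge, one oxygen carries a formal minus, and the molecule is neutral overall. Both double bonds are drawn trans. Between them stand two methylene carbons, C9 and C1, bonded to each other, with C9 attached to C3 and C1 attached to C8. The reacting atoms therefore run C7, C3, C9, C1, C8, C2, with the methyl carbon and the nitro group outside that chain, one at each end. C3 and C8 each carry one hydrogen and no substituent.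

Now the step. C7-C2 forms, joining the two substituted ends, and C9-C1, the bond between the methylene carbons, breaks. C3-C9 rises to a double bond and C1-C8 rises to a double bond; C7-C3 drops to a single bond and C8-C2 drops to a single bond. At the transition state the six reacting atoms form a ring.

The product is `C[C@H:7]([CH:3]=[CH2:9])[C@@H:2]([N+](=O)[O-])[CH:8]=[CH2:1]`, an open chain like the reactant. The methyl group stays on C7 and the nitro group stays on C2, and these two carbons are now neighbours in the middle of the molecule, both saturated. Each also bears a vinyl group: C3 with its methylene end C9 on C7, and C8 with its methylene end C1 on C2. C7 and C2 each carry four different groups, and both are drawn with a defined configuration.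

34 reactions that we have computed ourselves make up a card of this reaction's class: each, as drawn, a Cope rearrangement, each with a path that joins its two ends; all of them are computed here along the path that passes through a boat-shaped saddle point, and start from a 1,6-disubstituted 1,5-diene. At ωB97M-V/def2-TZVP//B3LYP-D3(BJ)/def2-SVP in the gas phase, all energies are electronic; a barrier counts from the minimum at the reactant end of the path. Eight of ten barriers of the card lie between 45.8 kcal/mol and 49.7 kcal/mol; the median is 47.8 kcal/mol. How far such an estimate carries, the members show: left out in turn and given the median of the others, they are missed by 1.5 kcal/mol on the mean; for 68% of them the estimate lies within two kcal/mol. The card's estimate for this reaction, made without it, comes to 48.0 kcal/mol. Calculated, the barrier is 44.6 kcal/mol. Against the card's middle eight tenths this barrier lies under the span's lower end. The estimate is 3.4 kcal/mol too high; this miss is larger than the card's mean error, 1.5 kcal/mol. At the saddle point, C7-C2 measures 2.28 Å to 2.35 Å in eight of ten of the card's reactions, 2.31 Å by the card's estimate and 2.35 Å in the calculation; C9-C1 measures 2.31 Å to 2.44 Å in eight of ten of the card's reactions, 2.37 Å by the card's estimate and 2.39 Å in the calculation. Judged by how far the bond changes have come, the transition state is central.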